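`C[C:5]#[N+:3][C-:2](c1ccco1)[CH:10]=[C:7](C)[CH3:1]>>C/[CH:5]=[N:3]/[C:2](c1ccco1)=[CH:10]\[C:7](C)=[CH2:1]`

`C[C:5]#[N+:3][C-:2](C1OCCO1)[CH:10]=[C:7](C)[CH3:1]>>C/[CH:5]=[N:3]/[C:2](C1OCCO1)=[CH:10]\[C:7](C)=[CH2:1]`

As drawn, from left to right, either reaction is a [1,6] shift of hydrogen from a methyl group, cis to the dipole on the far carbon of the vinyl group, to the nitrile carbon of a C-vinyl nitrile ylide, giving a 2-azatriene.

The single change between the two structures is the group on C2. The 2-furyl member carries a five-membered ring with one oxygen and two ring double bonds, joined through the ring carbon next to that oxygen; the 1,3-dioxolan-2-yl member carries a saturated five-membered ring with two oxygens, joined through the ring carbon between them. The rest of each reactant is the same. C5 bears a methyl group and is triply bonded to the positively charged N3, which is bonded to the negatively charged C2. C2 also bears C10, C10 is doubly bonded to C7, and C7 carries two methyl groups, one of them C1. In both members H1-C5 forms and H1-C1 breaks. C1-C7 and C10-C2 each rise to a double bond, and C7-C10 drops to a single bond. The changed group stands further off from the atoms that exchange H1: N3 lies between C2 and C5, and C10 and C7 lie between C2 and C1. Each product has H1 and a methyl group on C5, which is doubly bonded to N3, and C1 is a methylene end on C7.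

Every barrier below is computed at B3LYP-D3(BJ)/def2-SVP in the gas phase; both kinds of energy rest on the geometries computed at B3LYP-D3(BJ)/def2-SVP, and the harmonic frequencies are computed there too; both members' barriers are counted from the reactant at its lowest located minimum; no lower barrier is named where the two lie within 1.0 kcal/mol; for the free energies every molecule counts as an ideal gas at 1 atm and 298.15 K.

The barriers in electronic energy are 11.2 kcal/mol for the 2-furyl member and 13.6 kcal/mol for the 1,3-dioxolan-2-yl member; between the two lies a gap of 2.4 kcal/mol, the 2-furyl member being the lower.

The 2-furyl member comes to a barrier of 10.1 kcal/mol in free energy, the 1,3-dioxolan-2-yl member to one of 12.1 kcal/mol; between the two lies a gap of 2.0 kcal/mol, the 2-furyl member being the lower.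

The barriers move by -1.1 kcal/mol for the 2-furyl member and by -1.5 kcal/mol for the 1,3-dioxolan-2-yl member between electronic energy and free energy; the gap between the two, counted as the 1,3-dioxolan-2-yl member's barrier less the 2-furyl member's, changes from +2.4 kcal/mol to +2.0 kcal/mol, by 0.4 kcal/mol.

With 162 pairs of 148 reactions of this class counted, a single barrier moves by a median of 0.7 kcal/mol, the gap of a pair by a median of 0.4 kcal/mol, signs left aside; eight of ten gaps stay within 0.8 kcal/mol; of the 55 pairs with a called gap in electronic energy the order is the same in free energy for 45, the other way round for none and too close to call for 10; this pair is among those counted.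

Where a further pair of the class comes in, take the gap in electronic energy as the estimate of the gap in free energy, usually to within 0.8 kcal/mol; against a gap's 0.4 kcal/mol, a barrier's own median move is 0.7 kcal/mol: more, but not twice as much; how true the harmonic treatment is lies outside these numbers.

Here the gap moves by 0.4 kcal/mol, which is within the allowance of 0.8 kcal/mol; the 2-furyl member has the lower barrier in electronic energy and in free energy alike: the order holds.

How often such an estimate holds was counted on some computed cases of the class; for further cases it may hold less often.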